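Notes on the pair. Both reactions use the same starting molecule, `[CH:3]#[N+:2][NH-:5]`, and both join it to a nitrile through the same five reacting atoms. With the methoxymethyl nitrile `COCC#N` the reaction is `[CH:3]#[N+:2][NH-:5].COC[C:4]#[N:6]>>COC[c:4]1[nH:5][n:2][cH:3][n:6]1`; with the trifluoromethyl nitrile `N#CC(F)(F)F` it is `[CH:3]#[N+:2][NH-:5].FC(F)(F)[C:4]#[N:6]>>FC(F)(F)[c:4]1[nH:5][n:2][cH:3][n:6]1`. In each case C3-N6 forms and N5-C4 forms, and the reacting atoms make a ring of five atoms at the transition state. C3-N2 and N6-C4 are drawn as triple bonds in the reactants and as ring bonds in the product.

The one thing that differs is the group on C4: methoxymethyl in one member, trifluoromethyl in the other. C4 is the atom that receives N5, and N6 is bonded to C4. The group therefore stands on an atom that gains a bond and next to N6, the atom that gains the other one.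

How high is the barrier in each member? Does the group show up in N5-C4, the bond at its own atom? Does it reach C3-N6, at the neighbouring atom? And where does each step end?

What follows is electronic energy at ωB97M-V/def2-TZVP on geometries from B3LYP-D3(BJ)/def2-SVP in the gas phase wherever nothing else is named, with each barrier counted from the separated molecules. In the calculation, going from the trifluoromethyl member to the methoxymethyl member raises the barrier in electronic energy above the separated molecules at ωB97M-V/def2-TZVP//B3LYP-D3(BJ)/def2-SVP in the gas phase by 3.5 kcal/mol, from 3.6 kcal/mol to 7.1 kcal/mol.

Now the two transition states, bond by bond. The bond orders are of Wiberg's kind, in the IAO basis, at B3LYP-D3(BJ)/def2-SVP. The group stands on C4. The bond to ask about now is N5-C4. How long is it in each optimised structure? N5-C4 at the transition state of the methoxymethyl member, 2.31 Å, is longer than that bond at the transition state of the trifluoromethyl member, 2.13 Å. How far has it come towards the product? The share of its change in bond order that N5-C4 has made at the transition state of the trifluoromethyl member, 20%, and that at the transition state of the methoxymethyl member, 16%, are about the same.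

On to C3-N6, the bond that closes at N6, the neighbour of C4. How long is this one? C3-N6 at the transition state of the methoxymethyl member, 2.09 Å, is shorter than that bond at the transition state of the trifluoromethyl member, 2.32 Å. And how far has it come? The share of its change in bond order that C3-N6 has made at the transition state of the trifluoromethyl member, 16%, is smaller than that at the transition state of the methoxymethyl member, 22%.

Each member can also be read by itself, with its two new bonds side by side. Take the trifluoromethyl member on its own: C3-N6 at the transition state of the trifluoromethyl member, 2.32 Å, is longer than N5-C4, 2.13 Å. On bond order, N5-C4 and C3-N6 are about equally far along at the transition state of the trifluoromethyl member. Turning to the methoxymethyl member, C3-N6 at the transition state of the methoxymethyl member, 2.09 Å, is shorter than N5-C4, 2.31 Å. Where do the two saddle points sit along the step? The transition state is early in both members.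

The step ends at the product, `COC[c:4]1[n:6][cH:3][n:2][nH:5]1` for the methoxymethyl member and `FC(F)(F)[c:4]1[n:6][cH:3][n:2][nH:5]1` for the trifluoromethyl member, each drawn as a ring of five atoms with the hydrogen still on N5. How do the two ends compare? The reaction energy in electronic energy between the separate, relaxed molecules of the two sides at ωB97M-V/def2-TZVP//B3LYP-D3(BJ)/def2-SVP in the gas phase for the trifluoromethyl member, -92.4 kcal/mol, is lower than that for the methoxymethyl member, -86.4 kcal/mol.

The barriers can also be set side by side at the other level named above: the barrier in electronic energy above the separated molecules at B3LYP-D3(BJ)/def2-SVP in the gas phase for the methoxymethyl member, 4.4 kcal/mol, is higher than that for the trifluoromethyl member, 1.0 kcal/mol.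

Does the C3-N6 distance at the transition state go along with the barrier in this pair?

In this pair the lower barrier in electronic energy above the separated molecules at ωB97M-V/def2-TZVP//B3LYP-D3(BJ)/def2-SVP in the gas phase goes with the longer C3-N6 distance at the transition state.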